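Which bonds have to be made and which broken in `C=[C:9]1[N:3]2[C:1](=O)OC[CH:4]12>>C=[C:9]=[N:3][CH:4]1CO[C:1]1=O`, and what barrier does that step carry?

C4-C1 has to be made, C4-C9 and N3-C1 have to be broken, and N3-C9 rises to a double bond. In this step, as in every member of its class, a carbon-carbon bond forms, a carbon-carbon bond breaks, a carbon-nitrogen bond breaks and a carbon-nitrogen single bond becomes a double bond; the members are steps that start from one molecule, all from two public data sets and recomputed here. The class takes in which changing bonds share an atom and leaves out all else in a structure; in size the members go up to 10 non-hydrogen atoms.

Start with the reactant, a bicyclic molecule whose two rings share N3 and C4. The three-membered ring holds N3, C4 and C9, and C9 carries an exocyclic methylene group through a carbon-carbon double bond. The five-membered ring is a cyclic carbamate: N3 is bonded to the carbonyl carbon C1, C1 to the ring oxygen, that oxygen to a methylene group, and that methylene group to C4. N3 has three ring bonds and no hydrogen, and C4 bears one hydrogen. At the saddle point the reacting atoms C1, N3, C9 and C4 form a ring of four atoms. The product has a new four-membered lactone ring, made up of C4, C1, the ring oxygen and the methylene group. On that ring C4 now bears N3 as its nitrogen substituent, and C9 is double-bonded to both N3 and the terminal methylene group, which makes the chain a ketenimine.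

Counted from the minimum at the reactant end of the path: electronic energies, gas phase, geometries from B3LYP-D3(BJ)/def2-SVP throughout. From B3LYP-D3(BJ)/def2-SVP to ωB97M-V/def2-TZVP this step's barrier goes from 75.5 kcal/mol to 73.7 kcal/mol: by -1.8 kcal/mol. The class's own record, 162 steps computed alike: a median move of +2.0 kcal/mol, eight of ten from -2.4 kcal/mol to +4.5 kcal/mol: this step lies inside that span. The class moves by +2.0 kcal/mol in the median, by less than its allowance; on a single step the median may help or not; for a next step of this class computed alike, add the class's median to its barrier at B3LYP-D3(BJ)/def2-SVP and allow 4.4 kcal/mol either way for the barrier at ωB97M-V/def2-TZVP: in the class itself that held for eight of ten or more of the steps. This step's own barriers, 75.5 kcal/mol at B3LYP-D3(BJ)/def2-SVP and 73.7 kcal/mol at ωB97M-V/def2-TZVP, differ by 1.8 kcal/mol; the class's median added gives a sum of 77.5 kcal/mol, 3.8 kcal/mol away: within the allowance; here the barrier at B3LYP-D3(BJ)/def2-SVP taken as it is lies nearer than the sum. The 162 steps counted include this step.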